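The bonds to be made and the bonds that change their order lie between the labelled atoms of `C[Si](C)(C)[c:2]1[cH:3][cH:1]oc(=O)[cH:9]1.FC(F)[C:7]#[CH:4]>>C[Si](C)(C)[C:2]1=[CH:3][C@H:1]2OC(=O)[C@@H:9]1[CH:4]=[C:7]2C(F)F`. The step drawn here, read from left to right, is a Diels-Alder reaction of a 2-pyrone with an alkyne.

The pyrone `C[Si](C)(C)[c:2]1[cH:3][cH:1]oc(=O)[cH:9]1` is a six-membered ring of five carbon atoms and one oxygen atom. The ring oxygen is bonded to the carbonyl carbon on one side and to C1 on the other. The carbonyl carbon is bonded to C9. C9 and C1 are the ends of the four-carbon run C9, C2, C3, C1. C1, C3 and C9 each carry a hydrogen. C2, an inner carbon of that run, carries the trimethylsilyl group. The alkyne `[CH:4]#[C:7]C(F)F` has two carbons joined by a triple bond: C4 is the terminal carbon and carries a hydrogen, and C7 carries the difluoromethyl group.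

Two bonds form, both between carbon atoms. C9-C4 joins the ring carbon beside the carbonyl carbon to the hydrogen-bearing alkyne carbon. C1-C7 joins the ring carbon beside the ring oxygen to the alkyne carbon that carries the difluoromethyl group. No bond breaks in this step as drawn. C9-C2 drops to a single bond, and C3-C1 drops to a single bond. C2-C3 rises to a double bond. C4-C7 drops to a double bond.

New in the product `C[Si](C)(C)[C:2]1=[CH:3][C@H:1]2OC(=O)[C@@H:9]1[CH:4]=[C:7]2C(F)F` is a six-membered all-carbon ring, C9, C2, C3, C1, C7, C4, with its double bonds at C2-C3 and C4-C7. The ring oxygen and the carbonyl carbon now form a bridge across this ring from C1 to C9. C1 and C9 each bear one hydrogen and are bonded to four atoms. The trimethylsilyl group stands on C2 and the difluoromethyl group on C7.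

B3LYP-D3(BJ)/def2-SVP for energies, geometries and harmonic frequencies alike, ideal gases at 298.15 K and 1 atm each; in this class two molecules meet at the saddle point, and barriers count from the separated molecules. The Gibbs free energy of activation is the electronic barrier plus the changes in zero-point energy and thermal enthalpy, plus the entropy term, which is minus the temperature times the change in entropy. In electronic energy 14.3 kcal/mol, in free energy 27.9 kcal/mol: this reaction's correction comes to +13.6 kcal/mol. By itself the entropy term is +13.2 kcal/mol: two molecules that moved freely are one unit at the saddle point, and that motion is now vibration. Over 157 counted reactions of the class: a median of +13.5 kcal/mol, +12.4 kcal/mol to +14.8 kcal/mol for four in five; here it lies inside that range. A margin of 1.3 kcal/mol around the electronic barrier plus 13.5 kcal/mol took in at least four in five of these reactions: keep it for a further reaction. 14.3 kcal/mol plus 13.5 kcal/mol makes 27.8 kcal/mol; computed: 27.9 kcal/mol; the gap, 0.1 kcal/mol, lies inside the margin.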